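On seeing `O=S(N(Cc1cc2c(cc1)OC(C)(C)C=C2)CC(C)C)(=O)c1[c:6](OC(F)(F)F)[cH:2][c:9](cc1)Br.[CH3:8]>>CC(CN(S(C1=CC=[C:9]([C@@H:2]([C:6]1OC(F)(F)F)[CH3:8])Br)(=O)=O)Cc1cc2c(cc1)OC(C)(C=C2)C)C` the forecaster reasoned that the methyl radical would attack C2 and make that ring carbon tetrahedral. The step is an attack of a small carbon radical at a carbon of a six-membered aromatic ring. As drawn, C8 is the methyl carbon, and C2 carries a hydrogen between C9, which bears the bromine, and C6, which bears the trifluoromethoxy group. In the product C2 carries both that hydrogen and the methyl group.

The forecaster reasoned that the ring would lose its aromatic stabilization. It reasoned that the new carbon-carbon bond would partly repay that loss. For the barrier, the forecaster reasoned from methyl addition to an unactivated benzene ring. The forecaster reasoned that the unpaired electron of the adduct would be shared among C6, C9 and the ring carbon para to C2. It reasoned that bromine and the oxygen of the trifluoromethoxy group should each give that spin some help. It judged that the sulfonyl group could not take up the spin directly but would pull electron density from the ring. The methyl radical was thought to be weakly nucleophilic, so the forecaster expected this ring to be slightly more reactive than plain benzene. The two substituted neighbours of C2 should work against the attack, and the forecaster thought they would offset part of that help. The forecaster assumed that the remote isobutyl and bicyclic parts would play no direct role. It concluded that the barrier should lie a little below the benzene value. The forecaster expected an early transition state that looks like the reactants. It reasoned that the forming bond C2-C8 should stay long there.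

One note on the numbers: energies are gas-phase electronic energy, counted from the isolated molecules. The neural network potential OrbMol v2 produced both energies and geometries.

In the calculation, the attack at C2 has a 6.0 kcal/mol barrier. The blind forecast of 7.5 kcal/mol for the barrier was 1.5 kcal/mol too high. For the step as a whole, the calculation puts a reaction energy of -22.9 kcal/mol, between the separate, relaxed molecules of both sides. At this level the new bond more than repays the lost aromatic stabilization, so the guess of a partial repayment did not hold. The path was followed from a single starting conformer.

Now the ring bonds at C2. The optimised structures show C2-C6 of length 1.38 Å at the path's start, C2-C6 measuring 1.41 Å in the transition state and C2-C6 measuring 1.51 Å in the path's last minimum. On the bromine side they show C9-C2 measuring 1.38 Å in the path's first minimum, C9-C2 measuring 1.41 Å at the transition state and C9-C2 measuring 1.50 Å in the path's last minimum.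

That leaves the new bond to the methyl carbon, with C2-C8 measuring 1.54 Å at the path's product end and C2-C8 measuring 2.18 Å at the saddle point. The guess of 2.30 Å for C2-C8 turned out 0.12 Å too long. The potential approximates ωB97M-V/def2-TZVPD. The energy of the separated reactants was raised by four tenths of a kcal/mol, to agree with DFT on similar steps.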